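A: On seeing `[H]/N=[C:4](/C)[CH2:5]/[C:7](C)=[N:8]\C` beside `[H]/N=[C:4](/C)[N:8](C)[C:7](=[CH2:5])C`, the forecaster thought of a shift of the imidoyl carbon C4 over a unit of three atoms, without an intermediate.

B: Let us fix the drawn changes before its reasoning. C5-C4 breaks and C4-N8 forms. C5-C7 rises to a double bond, and C7-N8 drops to a single bond. The reacting atoms C4, C5, C7 and N8 make a ring of four atoms at the saddle point.

A: Yes. The forecaster reasoned that such a shift would be very costly for a saturated migrating group. It thought that the pi system of C4 and the lone pair on N8 could take part, and that this should reduce the cost, as for an acyl group against an alkyl group.

B: What did it hold against that?

A: The forecaster pictured a small ring with two partial bonds and a twisted pi array, and it expected these to keep the barrier up. On the lengths, the forecaster expected both partial bonds to be long. It reasoned that C5-C4 should be the longer of the two, since a carbon-carbon bond would be longer in the reactant than the carbon-nitrogen bond in the product.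

B: And the position of the transition state?

A: The forecaster judged that neither side would be much more stable than the other. It expected bond making and bond breaking to stand at a like stage, and it guessed a central transition state.

B: Then the geometry. What does the calculation give for the two bonds?

A: The calculated saddle point shows 1.61 Å for C4-N8 and 1.92 Å for C5-C4 at the transition state.

B: How far has each bond changed there? Say what is meant by the terms.

A: In this talk, by bond order is meant the Wiberg bond order in the IAO basis, by charge the IAO charge, at B3LYP-D3(BJ)/def2-SVP on the data set's geometries. The calculation gives C4-N8 with a bond order of 0.71 at the transition state and C5-C4 with a bond order of 0.55. On how far each has come: C4-N8 has made 66% of its change in bond order, and C5-C4 has made 45% of its change in bond order. Bond making and bond breaking are thus less evenly advanced than the forecaster expected. In the mean, the two forming and breaking bonds have made 56% of their change in bond order on average.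

B: Which of the two is further?

A: C4-N8 is further along than C5-C4 at the transition state.

B: Now the energies. Under which convention?

A: For these, what follows is electronic energy at B3LYP-D3/TZVP in the gas phase wherever nothing else is named, with each barrier counted from the reactant as the data set optimised it on its own. The energies are the RGD1 data set's own, at B3LYP-D3/TZVP; the set assigned the saddle point to this reaction with a trained classifier and reports no path followed from it at a DFT level; bond orders and charges are ours, at B3LYP-D3(BJ)/def2-SVP on the data set's geometries.

B: How high is the climb?

A: The calculation gives a 54.7 kcal/mol barrier in electronic energy at B3LYP-D3/TZVP in the gas phase (above the reactant as the data set optimised it on its own).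

B: And the two sides against each other?

A: The calculation gives a reaction energy of 2.8 kcal/mol in electronic energy at B3LYP-D3/TZVP in the gas phase (between the molecules of the two sides, each as the data set optimised it on its own). For the way back it gives a 51.9 kcal/mol reverse barrier in electronic energy at B3LYP-D3/TZVP in the gas phase (above the product as the data set optimised it on its own).

B: Take the guesses one at a time. The barrier?

A: On the height: the blind forecast of 42.0 kcal/mol for the barrier in electronic energy at B3LYP-D3/TZVP in the gas phase (above the reactant as the data set optimised it on its own) came out 12.7 kcal/mol too low.

B: The forming bond?

A: On its length: the blind forecast of 2.05 Å for C4-N8 at the transition state came out 0.44 Å too long.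

B: The breaking bond?

A: On that length: the forecast of 2.15 Å for C5-C4 came out 0.23 Å too long.

B: And the position?

A: On the position: the blind forecast that the transition state would be central holds: this is a central transition state.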